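The question is how high the barrier of the step from `CC(=O)OC[C@@H:6](C)[C:1](=O)[N:2]=[N+:5]=[N-:8]` to `CC(=O)OC[C@@H](C)N=C=O` and `N#N` stands, and how far that number differs from level to level.

The structures as drawn come in here. C1 is a carbonyl carbon with three neighbours: its oxygen, the stereocentre C6 and N2, the inner end of the azide chain N2, N5, N8. In that chain N5 carries the formal positive charge and N8 the formal negative one. C6 bears a hydrogen, a methyl group and an acetoxymethyl group.

The step drawn here, read from left to right, is a Curtius rearrangement.

Setting the two sides against each other, C6-C1 breaks, N2-N5 breaks and C6-N2 forms. C1-N2 rises to a double bond, and C1 keeps its oxygen in the new isocyanate group. N5 and N8 leave as the molecule `N#N`.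

The drawings leave the energies open. How high is the saddle point above the reactant, what separates the two sides, and what does each level give for these quantities?

The saddle point and the minima on both sides were optimised at B3LYP-D3(BJ)/def2-SVP in gas phase. The other two levels, B3LYP-D3(BJ)/6-31G(d) and M06-2X/6-31G(d), are single points on those structures. The level is B3LYP-D3(BJ)/def2-SVP in the gas phase and the energies are given in electronic energy, unless something else is named; a barrier is counted from the reactant at its lowest located minimum.

For the optimised structures the calculation yields a barrier of 35.4 kcal/mol in electronic energy above the reactant at its lowest located minimum at B3LYP-D3(BJ)/def2-SVP in the gas phase. Between the two sides lies a reaction energy of -45.9 kcal/mol in electronic energy between the separate, relaxed molecules of the two sides at B3LYP-D3(BJ)/def2-SVP in the gas phase.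

What does a change of basis set alone give? The first single point comes out with a barrier of 30.7 kcal/mol in electronic energy above the reactant at its lowest located minimum at B3LYP-D3(BJ)/6-31G(d)//B3LYP-D3(BJ)/def2-SVP in the gas phase. For the two sides it has a reaction energy of -46.9 kcal/mol in electronic energy between the separate, relaxed molecules of the two sides at B3LYP-D3(BJ)/6-31G(d)//B3LYP-D3(BJ)/def2-SVP in the gas phase. Set against B3LYP-D3(BJ)/def2-SVP, B3LYP-D3(BJ)/6-31G(d)//B3LYP-D3(BJ)/def2-SVP lowers the barrier, counted from the reactant at its lowest located minimum, by 4.8 kcal/mol, both in electronic energy in the gas phase.

What does the other functional give on that same basis set? The second single point comes out with a barrier of 32.1 kcal/mol in electronic energy above the reactant at its lowest located minimum at M06-2X/6-31G(d)//B3LYP-D3(BJ)/def2-SVP in the gas phase. For the two sides it has a reaction energy of -51.6 kcal/mol in electronic energy between the separate, relaxed molecules of the two sides at M06-2X/6-31G(d)//B3LYP-D3(BJ)/def2-SVP in the gas phase. Set against B3LYP-D3(BJ)/def2-SVP, M06-2X/6-31G(d)//B3LYP-D3(BJ)/def2-SVP lowers the barrier, counted from the reactant at its lowest located minimum, by 3.3 kcal/mol, both in electronic energy in the gas phase.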